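In `Cl[C:3]([CH:6]=[CH2:8])=[CH2:7].N#Cc1cccc([CH:4]=[O:9])c1>>N#Cc1cccc([C@H:4]2[CH2:8][CH:6]=[C:3](Cl)[CH2:7][O:9]2)c1` two bonds have to be made, C8-C4 and C7-O9. C8 and C7 are the two methylene ends of the chlorinated diene, C4 is the aldehyde carbon, and O9 is its oxygen. The same drawing shows what else changes. C4-O9 drops to a single bond. C8-C6 drops to a single bond. C3-C7 drops to a single bond. C6-C3 rises to a double bond. The new ring of the product holds six atoms, C4, C8, C6, C3, C7 and O9, with the chlorine still on C3 and the cyanophenyl group on C4.

The step drawn here, read from left to right, is a hetero-Diels-Alder reaction of a diene with a heterodienophile.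

The transition state of this step is exo, and its reacting atoms form a ring of six atoms. What remains open is a height. How much energy separates the starting molecules from that saddle point, and what does the figure depend on? One saddle point can carry several quoted barriers, all of them correct. The convention has to stand beside the number.

Here, unless something else is named, barriers are counted from the separated molecules and given in electronic energy, in the gas phase, at ωB97M-V/def2-TZVP//B3LYP-D3(BJ)/def2-SVP. For this saddle point the calculation gives a 27.7 kcal/mol barrier in electronic energy above the separated molecules at ωB97M-V/def2-TZVP//B3LYP-D3(BJ)/def2-SVP in the gas phase.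

Does that figure stay put when only the level of theory changes? Five levels can be set side by side on one set of structures. Keeping the structures of the saddle point and of the minima on both sides as B3LYP-D3(BJ)/def2-SVP gave them, the barrier in electronic energy above the separated molecules in the gas phase is 22.5 kcal/mol at B3LYP-D3(BJ)/def2-SVP, 20.9 kcal/mol at B3LYP-D3(BJ)/6-31G(d), 25.3 kcal/mol at B3LYP-D3(BJ)/def2-TZVP, 27.2 kcal/mol at M06-2X/def2-TZVP and 27.7 kcal/mol at ωB97M-V/def2-TZVP.

Which way does each level move the figure from the level of the geometries, and by how much? Keeping the functional and changing the basis set, from B3LYP-D3(BJ)/def2-SVP to B3LYP-D3(BJ)/6-31G(d)//B3LYP-D3(BJ)/def2-SVP the barrier, counted from the separated molecules, falls by 1.6 kcal/mol; both barriers are in electronic energy in the gas phase. With a second change of basis set, from B3LYP-D3(BJ)/def2-SVP to B3LYP-D3(BJ)/def2-TZVP//B3LYP-D3(BJ)/def2-SVP the barrier, counted from the separated molecules, rises by 2.8 kcal/mol; both barriers are in electronic energy in the gas phase. With functional and basis set both changed, from B3LYP-D3(BJ)/def2-SVP to M06-2X/def2-TZVP//B3LYP-D3(BJ)/def2-SVP the barrier, counted from the separated molecules, rises by 4.7 kcal/mol; both barriers are in electronic energy in the gas phase.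

Where does the step lead once the ring is closed? The step has a -19.6 kcal/mol reaction energy in electronic energy between the minima at the two ends of the path at B3LYP-D3(BJ)/def2-SVP in the gas phase. The same step has a -22.7 kcal/mol reaction energy in electronic energy between the minima at the two ends of the path at ωB97M-V/def2-TZVP//B3LYP-D3(BJ)/def2-SVP in the gas phase.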